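`C[CH:6]=[N+:4]=[N-:2].C[C:7]#[C:3]C(F)(F)F>>C[C@H:6]1[N:4]=[N:2][C:3](C(F)(F)F)=[C:7]1C`

`C[CH:6]=[N+:4]=[N-:2].CS[C:3]#[C:7]C>>CS[C:3]1=[C:7](C)[C@@H:6](C)[N:4]=[N:2]1`

The two reactions drawn here belong to one class: read from left to right, each is a 1,3-dipolar cycloaddition of a diazo compound to an alkyne.

One group is all that differs between the two structures: on C3 of the alkyne, the trifluoromethyl member carries a trifluoromethyl group, bound through its carbon, and the methylthio member carries a methylthio group, bound through sulfur. The other end of the alkyne, C7, holds a methyl group in both members. The diazo partner is also the same in both: diazoethane, whose carbon C6 bears a methyl group and a hydrogen and is joined to the central nitrogen N4, with the terminal nitrogen N2 beyond it. In both reactions two new bonds close a ring: C6-C7 forms and N2-C3 forms. No bond breaks. C6-N4 drops to a single bond, and C7-C3 goes from the triple bond of the alkyne to a double bond. The changed group sits directly on a reacting atom, C3. Each product is a five-membered ring of C6, N4, N2, C3 and C7, with a double bond between the two nitrogens. C6 is a ring carbon bearing its methyl group and hydrogen, and C3 keeps the trifluoromethyl or methylthio group.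

The numbers compared are electronic energies in the gas phase; both members' barriers are counted from the separated molecules; both levels use one set of geometries, optimised at B3LYP-D3(BJ)/def2-SVP; which barrier is the lower is said only for gaps over 1.0 kcal/mol.

At B3LYP-D3(BJ)/def2-SVP the barrier is 9.8 kcal/mol for the trifluoromethyl member and 11.4 kcal/mol for the methylthio member: the two lie 1.6 kcal/mol apart, and the trifluoromethyl member has the lower barrier.

At ωB97M-V/def2-TZVP, the trifluoromethyl member has a barrier of 12.4 kcal/mol and the methylthio member one of 14.4 kcal/mol; the gap is 2.0 kcal/mol, and the lower barrier is the trifluoromethyl member's.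

With the change of level the trifluoromethyl member's barrier moves by +2.6 kcal/mol and the methylthio member's by +3.0 kcal/mol; the gap, the methylthio member's barrier less the trifluoromethyl member's, goes from +1.6 kcal/mol to +2.0 kcal/mol: a move of 0.4 kcal/mol.

Among 407 counted pairs that 380 reactions of the class form, the same change of level moves a barrier by 3.6 kcal/mol in the median and a pair's gap by 0.4 kcal/mol, sizes without sign; eight of ten gaps move by 1.1 kcal/mol or less; counted over the 282 pairs whose gap is called at B3LYP-D3(BJ)/def2-SVP: the same order at ωB97M-V/def2-TZVP in 258, the other order in 5, too close to call in 19; this pair is among those counted.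

When a further pair of the class is taken up, what the gap is at B3LYP-D3(BJ)/def2-SVP serves as the estimate at ωB97M-V/def2-TZVP, and eight of ten stay within 1.1 kcal/mol of that; against a gap's 0.4 kcal/mol, a barrier's own median move is 3.6 kcal/mol: twice as much or more; the 1.1 kcal/mol comes from the spread of the gaps' moves and says nothing of the error of either level.

This pair's own move of the gap, 0.4 kcal/mol, lies within the 1.1 kcal/mol that covers eight cases of ten; the trifluoromethyl member has the lower barrier at B3LYP-D3(BJ)/def2-SVP and at ωB97M-V/def2-TZVP alike: the order holds.

How often such an estimate holds was counted on some computed cases of the class; for further cases it may hold less often.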